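Bonds to track in `COC(=O)[C@H]1[C@H](C(C)=O)[C@H:4]2[CH:1]=[N:5][C@@H:7]1[N:9]=[N:8]2>>COC(=O)[C@H]1[C@H](C(C)=O)[CH:4]=[CH:1][N:5]=[CH:7]1.[N:8]#[N:9]`: C4-N8 and N9-C7 break, and no new bond forms between atoms that were unbonded on the left.

As drawn, from left to right, this step is a retro-Diels-Alder loss of dinitrogen from the bicyclic adduct of an azine and an alkene.

Left side, one molecule: a bicycle with C4 and C7 as its bridgeheads, each carrying one hydrogen. Three two-atom bridges join them. One bridge is N8 and N9, double-bonded to each other, with N8 on C4 and N9 on C7. Another is C1 and N5, also double-bonded, with C1 on C4 and N5 on C7. The third is a pair of saturated ring carbons, each with one hydrogen: the carbon on C4 bears the acetyl group, and the carbon on C7 bears the methyl ester. Each of the three rings in the bicycle has six members.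

Right side, two molecules. One is dinitrogen, made of N8 and N9 alone, and there N8-N9 rises to a triple bond. The other is a monocycle, a six-membered ring of five carbons and N5. In that ring, C4-C1 rises to a double bond, C7-N5 rises to a double bond, and N5-C1 drops to a single bond. The ring's two double bonds share no atom, and N5-C1 links them. C4 has as neighbours its hydrogen, C1 and the acetyl-bearing carbon. C7 has its hydrogen, N5 and the ester-bearing carbon.

The energies are electronic, in the gas phase; both levels are run on one set of geometries, from B3LYP-D3(BJ)/def2-SVP; each reaction energy is taken between the separate, relaxed molecules of the two sides.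

For this step the calculation gives a reaction energy of -30.9 kcal/mol at B3LYP-D3(BJ)/def2-SVP and of -37.1 kcal/mol at B3LYP-D3(BJ)/def2-TZVP; the shift is -6.2 kcal/mol.

Within the class, over 538 counted steps, the same change of level shifts the reaction energy by -5.9 kcal/mol in the median, by -6.4 kcal/mol to -5.3 kcal/mol in eight of ten; this step, one of those counted, lies inside that span.

With a further step of this class in hand, the class's rule gives that step's reaction energy at B3LYP-D3(BJ)/def2-TZVP as the one at B3LYP-D3(BJ)/def2-SVP less 5.9 kcal/mol, give or take 0.6 kcal/mol (how far that span reaches from its median); it is the shift's spread that the margin measures: how near either level comes to the true value is another matter.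

Worked on this step, -30.9 kcal/mol less 5.9 kcal/mol makes -36.8 kcal/mol; the calculation at B3LYP-D3(BJ)/def2-TZVP has -37.1 kcal/mol; the two values lie 0.3 kcal/mol apart, inside the margin.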